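`[RhH:4]<-1(<-[P](c2ccccc2)(C)C)(<-[CH2:3]=[CH:5]1[C@@](N(C(=O)c1cnccc1)C1CC1)(CC)C(NCC=C)=O)(<-[C-:2]#[O+])<-[C-]#[O+]>>[Rh:4]([C@@H:5]([CH3:3])[C@](C(NCC=C)=O)(CC)N(C(=O)c1cnccc1)C1CC1)(<-[P](c1ccccc1)(C)C)(<-[C-:2]#[O+])<-[C-]#[O+]` The drawing opens at the terminal alkene of an allyl group, whose methylene carbon is attached to the nitrogen of a secondary amide. The carbonyl carbon of that amide leads to a fully substituted carbon, which also holds an ethyl group and the nitrogen of a tertiary amide. This nitrogen carries a cyclopropyl ring and a carbonyl group joined to a pyridine ring. The fully substituted carbon is also joined to C5, and a double bond links C5 to the end carbon C3, with this alkene held side-on by Rh4. At the start Rh4 holds dimethylphenylphosphine and two carbon monoxide ligands, along with the hydride H4. The neural network potential OrbMol v2 supplied the structures and energies. As drawn, C3-H4 forms, and Rh4-H4 and Rh4-C3 break. The step is a hydride shift from rhodium to the end carbon of a bound alkene.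

The drawing leaves the spatial picture open. Which arrangement around the metal enters the calculation? One arrangement of the ligands was computed. How does the alkene sit relative to the hydride? At the start the alkene lies across the line from Rh4 to H4, so its turn is part of the climb. How far has the hydride left the metal on the way up? In the starting form Rh4-H4 is 1.57 Å, at the top of the barrier 1.62 Å. How does the metal hold the alkene carbons at the saddle point? Rh4-C3 is 2.23 Å at the top of the barrier, and at the top of the barrier Rh4-C5 reads 2.16 Å. What becomes of the alkene bond itself? At the top of the barrier C5-C3 is 1.43 Å; it is 1.39 Å in the starting form and 1.53 Å in the final form. Which angles frame the moving hydrogen? The angle C5-Rh4-H4 measures 77° at the top of the barrier, and at the top of the barrier the angle Rh4-H4-C3 comes to 88°. How does the carbon monoxide labelled C2 respond? Rh4-C2 stands at 1.96 Å at the top of the barrier, against 1.92 Å in the starting form and 1.89 Å in the final form. How does the new bond develop? C3-H4 runs from 1.60 Å at the top of the barrier to 1.09 Å in the final form.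

OrbMol v2 aims to copy ωB97M-V/def2-TZVPD, and a small network trained at this level on similar steps corrected the electronic energies. Does the energy scale include the vibration of the moving atom? The electronic energies hold no zero-point energy, and a hydrogen moves in this step. Numbers mean gas-phase electronic energy, counted from the first minimum. The forward path requires a climb of 15.9 kcal/mol to the saddle point. The path began from a single starting conformer. The second minimum sits 1.5 kcal/mol below the first, and the profile gives 17.4 kcal/mol for the reverse step.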